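In the step `C[C:2](O)=[O:9].C[CH:5](N)O>>C[C:2](O)([OH:9])[C:5](C)(N)O`, C5-C2 forms, H5-O9 forms and C5-H5 breaks: how high is the barrier of this step, how far does that barrier depend on the kind of calculation, and what is to be allowed for on a next step of its class? What is called its class here: steps of two public data sets, computed anew, whose bonds form, break and change in order between the same elements and in the same pattern as this one's.

The answer starts from the two molecules. The acid `C[C:2](O)=[O:9]` is acetic acid. Its C2 is the carbon of the carboxyl group and carries a methyl group, a hydroxyl group and O9, the doubly bonded oxygen. The other reactant, `C[CH:5](N)O`, has all its functional groups on one carbon: C5 carries a methyl group, an amino group, a hydroxyl group and H5. Both reactants are neutral as drawn, with no formal charge on any atom.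

The hydrogen that changes its partner is H5, the one on carbon. It passes from C5 to O9, which takes a carbon-hydrogen bond away and gives an oxygen-hydrogen bond in its place. C5 is at once the atom that gives up H5 and the atom that binds to C2 in the same step. On the acid side, C2-O9 drops to a single bond. The amino group and both hydroxyl groups hold no reacting atom and stay bonded to C5 and C2. At the saddle point the reacting atoms C2, O9, H5 and C5 form a ring of four atoms.

The product `C[C:2](O)([OH:9])[C:5](C)(N)O` is a single molecule, and its new carbon-carbon bond links the two former reactants. C2 now bears a methyl group and two hydroxyl groups besides C5, and C5 bears a methyl group, an amino group and a hydroxyl group besides C2.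

Gas phase, electronic energies, barriers from the separated molecules; the geometries come from B3LYP-D3(BJ)/def2-SVP. -6.1 kcal/mol: by so much this step's barrier moves from B3LYP/def2-SVP, 81.5 kcal/mol, to B3LYP-D3(BJ)/def2-SVP, 75.4 kcal/mol. That move has a median of -4.8 kcal/mol in its class (89 steps computed alike) and runs from -6.6 kcal/mol to -3.8 kcal/mol in eight of ten: this step lies inside that span. In eight of ten or more of these steps the class's median, added to the barrier at B3LYP/def2-SVP, gave the barrier at B3LYP-D3(BJ)/def2-SVP to within 1.8 kcal/mol: on a next step of the class computed alike allow for that much. For this step too the sum came within the allowance: 76.7 kcal/mol, 1.3 kcal/mol from its barrier at B3LYP-D3(BJ)/def2-SVP; taken as it is, the barrier at B3LYP/def2-SVP misses that at B3LYP-D3(BJ)/def2-SVP by 6.1 kcal/mol; this step is itself among the 89 steps counted.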